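Take the reaction as drawn and read off what each reacting atom carries: `FC(F)[C:5]1=[CH:7][C@@H:8](c2ccccc2)[N:4]=[N:3][CH2:9]1>>FC(F)[C:5](/[CH:7]=[CH:8]\c1ccccc1)=[CH2:9].[N:4]#[N:3]`. Start on the carbon side of the ring. C5 bears a difluoromethyl group, and you find that group on C5 on both sides of the arrow. C7, joined to C5 by the ring's carbon-carbon double bond, bears one hydrogen. C8 bears a phenyl group and one hydrogen, and it is the one stereocentre drawn in the reactant. C9 is a methylene carbon with its two hydrogens, and it stands between C5 and N3. So the difluoromethyl group sits next to C9, while the phenyl group sits directly on C8. And the two nitrogens? They carry no group. N3 is joined to C9, N4 is joined to C8, and a double bond joins N3 to N4.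

The step drawn here, read from left to right, is a retro-Diels-Alder loss of dinitrogen from a 3,6-dihydropyridazine to a diene.

What is the reactant made of? It is a six-membered ring of four carbons and two adjacent nitrogens. Now walk through the changes, bond by bond. Which bonds break? Two do: C8-N4 and C9-N3. Those two are the only links between the nitrogens and the carbons. N3 and N4 leave as dinitrogen, `[N:4]#[N:3]`, and N3-N4 rises to a triple bond. What becomes of the carbons? They remain a chain, running C9, C5, C7, C8, and that chain is the open diene `[CH2:9]=[C:5](/[CH:7]=[CH:8]\c1ccccc1)C(F)F`. Count its carbon-carbon double bonds: the reactant has one, the diene has two. C7-C5 drops to a single bond. C8-C7 rises to a double bond, and C5-C9 rises to a double bond. Where do the groups end up? C9 is now the methylene end of the diene. C5 is the inner carbon that still bears the difluoromethyl group. C8 is the other end of the diene, with its phenyl group and its hydrogen, and the stereocentre drawn at C8 is gone. Look once more at the two bonds that break. Each starts from a carbon next to one end of the C7-C5 double bond of the reactant, but their carbons differ: C8 bears the phenyl group and a hydrogen, and C9 bears two hydrogens.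

Energies are electronic, at B3LYP-D3(BJ)/def2-SVP in the gas phase, counted from the minimum at the reactant end of the path; how far a bond has come means the share made of its change in Wiberg bond order between the path's two ends. The barrier comes to 9.3 kcal/mol, the reaction energy to -32.9 kcal/mol. The saddle point has C8-N4 at 1.98 Å (bond order 0.49) and C9-N3 at 1.71 Å (bond order 0.67). There the two breaking bonds have come 38% of their way on the mean; in its class, 274 steps computed alike, the median is 38% and eight of ten lie between 35% and 41%: this step lies inside that span. Of these steps the half with a reaction energy of -31.5 kcal/mol or under has its saddle points at a median of 38%, the other half at 39%: in this class the two halves do not part clearly; this step is of the more downhill half. Beside two other classes computed alike, from the most downhill on, each with its median reaction energy and the median of how far the bonds have come at its saddle points: this step's class, 274 steps: -31.5 kcal/mol, 38%; a transfer of two hydrogens from an amine borane to a carbonyl group, 97 steps: -15.3 kcal/mol, 38%; a four-electron ring opening of a 1-azetine, 284 steps: -6.2 kcal/mol, 46%.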